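`Br/[CH:9]=[CH:2]/[CH:4]=[CH2:3].O=[N+]([O-])[C:7]#[C:8]C(F)(F)F>>O=[N+]([O-])[C:7]1=[C:8](C(F)(F)F)[C@H:9](Br)[CH:2]=[CH:4][CH2:3]1`

`C/[CH:9]=[CH:2]/[CH:4]=[CH2:3].O=[N+]([O-])[C:7]#[C:8]C(F)(F)F>>C[C@@H:9]1[CH:2]=[CH:4][CH2:3][C:7]([N+](=O)[O-])=[C:8]1C(F)(F)F`

The two reactions drawn here belong to one class: read from left to right, each is a Diels-Alder reaction with an alkyne as the dienophile.

Both reactions share one dienophile, an alkyne whose carbon C7 bears a nitro group and whose carbon C8 bears a trifluoromethyl group. Both also share a four-carbon diene chain of C9, C2, C4 and C3, with double bonds between C9 and C2 and between C4 and C3; C3 is a methylene end. In each reaction two bonds form: C3-C7 joins the methylene end to the carbon with the nitro group, and C9-C8 joins the substituted end of the diene to the carbon with the trifluoromethyl group. No bond breaks. Within the reacting atoms, C3-C4 drops to a single bond, C2-C9 drops to a single bond, C4-C2 rises to a double bond, and C7-C8 drops to a double bond. The one group that differs stands on C9, an atom that gains a bond: a bromine atom in the bromo member, a methyl group in the methyl member. Each product is a six-membered ring of C3, C4, C2, C9, C8 and C7 that keeps the nitro group on C7 and the trifluoromethyl group on C8; C9 keeps its group and one hydrogen.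

Each structure is the one optimised in the gas phase, with the solvent model added by a single-point calculation; the two barriers have the same kind of zero: the separated molecules; two barriers that lie 1.0 kcal/mol or less apart count as too close to call; the kind of energy and the level stay the same throughout: electronic energy, at B3LYP-D3(BJ)/def2-SVP. In the gas phase, the bromo member has a barrier of 5.7 kcal/mol and the methyl member one of 2.7 kcal/mol; between the two lies a gap of 3.0 kcal/mol, the methyl member being the lower. In a conductor-like polarizable continuum model of toluene the barrier is 5.2 kcal/mol for the bromo member and 2.2 kcal/mol for the methyl member: the methyl member has the lower barrier, by 3.0 kcal/mol. Going from the gas phase to the conductor-like model of toluene, the barrier of the bromo member moves by -0.5 kcal/mol, that of the methyl member by -0.5 kcal/mol; the gap, the methyl member's barrier less the bromo member's, stays at -3.0 kcal/mol: unchanged to the tenth. For the 210 pairs counted in this class, which 233 reactions make up, the same change of medium moves a barrier by 0.3 kcal/mol in the median and a pair's gap by 0.2 kcal/mol, sizes without sign; eight of ten gaps move by 0.5 kcal/mol or less; taken over the 135 pairs whose gap is called in the gas phase: the same order in the conductor-like model of toluene in 126, the other order in none, too close to call in 9; the class's count takes in this pair too. As for a further pair of this class, take the gap in the gas phase as the estimate of the gap in the conductor-like model of toluene, usually to within 0.5 kcal/mol; against a gap's 0.2 kcal/mol, a barrier's own median move is 0.3 kcal/mol: more, but not twice as much; these numbers are on the change of medium alone, not on how true the continuum model is. This pair's own move of the gap, 0.0 kcal/mol, lies within the 0.5 kcal/mol that covers eight cases of ten; the pair's order holds: the methyl member has the lower barrier in the gas phase and in the conductor-like model of toluene.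

How often such an estimate holds was counted on some computed cases of the class; for further cases it may hold less often.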